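`CS/[CH:4]=[CH:9]/[C:5](C)=[CH2:3].C[C:8]#[C:6]C#N>>CS[C@@H:4]1[CH:9]=[C:5](C)[CH2:3][C:6](C#N)=[C:8]1C`

`CC/[CH:4]=[CH:9]/[C:5](C)=[CH2:3].C[C:8]#[C:6]C#N>>CC[C@@H:4]1[CH:9]=[C:5](C)[CH2:3][C:6](C#N)=[C:8]1C`

The two reactions shown share their class: either one, taken from left to right as drawn, is a Diels-Alder reaction with an alkyne as the dienophile.

The single change between the two: the methylthio member has a methylthio group on C4 where the ethyl member has an ethyl group. On the left-hand side of each reaction stand two molecules. One is an open-chain diene, its four carbons in the sequence C3, C5, C9, C4, with a methyl group on C5. The other is an alkyne with a cyano group on C6 and a methyl group on C8. On the right-hand side stands one molecule, a six-membered carbon ring running through C3, C5, C9, C4, C8 and C6. For both members, C3-C6 and C4-C8 are new bonds, and the ring closes through them. No bond is gone outright. C3-C5 and C9-C4 are double on the left and single on the right, C5-C9 is single on the left and double on the right, and C6-C8 is triple on the left and double on the right. The changed group sits directly on C4 on both sides. On the left, C4 is an end of the diene, double-bonded to C9. On the right, C4 is a ring carbon and the drawn stereocentre, and it carries the new bond C4-C8.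

Structures are not part of the comparison: reactants and products are those optimised at B3LYP-D3(BJ)/def2-SVP for both levels; lower means more negative or less positive, and a lower member is named only where the two differ by more than 1.0 kcal/mol; both reaction energies are defined alike: the difference between the separate, relaxed molecules of the two sides, with the left-hand side subtracted; neither the kind of energy nor the medium changes: each number is an electronic reaction energy in the gas phase.

For the reaction energy at B3LYP/def2-SVP the calculation returns -53.4 kcal/mol for the methylthio member and -52.1 kcal/mol for the ethyl member; the difference comes to 1.3 kcal/mol, and the lower value belongs to the methylthio member.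

The methylthio member has a reaction energy of -65.1 kcal/mol at B3LYP-D3(BJ)/def2-SVP, the ethyl member one of -62.4 kcal/mol; the two differ by 2.7 kcal/mol, with the methylthio member the lower.

Run the ethyl member's reaction forwards and the methylthio member's backwards, on paper: the energy of that exchange is the ethyl member's reaction energy less the methylthio member's.

From B3LYP/def2-SVP to B3LYP-D3(BJ)/def2-SVP, -11.7 kcal/mol is the shift of the methylthio member's reaction energy and -10.3 kcal/mol that of the ethyl member's: the difference goes from +1.3 kcal/mol to +2.7 kcal/mol, a change of 1.4 kcal/mol.

In this class, where 112 pairs of 157 reactions are counted, the median sizes are 9.1 kcal/mol for the shift of a reaction energy and 0.3 kcal/mol for the change of a difference; in eight pairs out of ten the change stays at 0.8 kcal/mol or less; of 89 pairs with a lower member at B3LYP/def2-SVP, that member is still the lower at B3LYP-D3(BJ)/def2-SVP in 87, the other one in none, and the call is too close in 2; this pair was itself counted for the class.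

Given a further pair from this class, take the difference at B3LYP-D3(BJ)/def2-SVP to be its value at B3LYP/def2-SVP: within 0.8 kcal/mol of that value eight times out of ten; in 87 of the 89 ranked pairs the lower member stays the same; a difference changes by 0.3 kcal/mol in the median, a reaction energy on its own shifts by 9.1 kcal/mol: at least twice as much; the accuracy of either level is not what these counts test.

The rule, applied to this pair, misses by 1.4 kcal/mol, outside the 0.8 kcal/mol allowed; and the methylthio member keeps the lower reaction energy from B3LYP/def2-SVP to B3LYP-D3(BJ)/def2-SVP.

How often such an estimate holds was counted on some computed cases of the class; for further cases it may hold less often.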